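`C[n:4]1[n:6][c:8](-c2cccc(Cl)c2)[o:7][c:1]1=O`

Note to self, straight from the drawing. A methyl group sits on N4, a meta-chlorophenyl group sits on C8, and an exocyclic carbonyl oxygen sits on C1. The step as drawn is `C[n:4]1[n:6][c:8](-c2cccc(Cl)c2)[o:7][c:1]1=O>>C[N-:4][N+:6]#[C:8]c1cccc(Cl)c1.O=[C:1]=[O:7]`. As drawn, from left to right, this step is a loss of carbon dioxide from a 1,3,4-oxadiazol-2(3H)-one to a nitrile imine.

The reactant is built on one five-membered ring, with the chlorinated benzene ring attached to it. Going round the heterocycle from the methylated nitrogen, N4 is bonded to N6, N6 to C8, C8 to O7, O7 to C1, and C1 back to N4. The ring's double bond is drawn between C8 and N6, and the carbonyl double bond on C1 lies outside the ring. N4 has three neighbours: the methyl carbon, N6 and C1. C8 also has three: N6, O7 and the aryl carbon. C1 has N4, O7 and its carbonyl oxygen.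

Two ring bonds break, C8-O7 and N4-C1. They share no atom, and losing both divides the ring into two molecules. One holds C1, O7 and the carbonyl oxygen; the other holds N4, N6 and C8 with their substituents. No bond forms between atoms that were apart in the reactant. C1-O7 rises to a double bond, which leaves C1 with two double bonds to oxygen in carbon dioxide. In the other product, C8-N6 is a triple bond and C8 bears the aryl group as its other neighbour. N6 carries a formal positive charge, and N4 carries a formal negative charge along with its methyl group. N6-N4 is drawn single on both sides.

Gas phase, electronic energies, barriers from the reactant at its lowest located minimum; the geometries come from B3LYP-D3(BJ)/def2-SVP. 55.4 kcal/mol at B3LYP-D3(BJ)/def2-SVP, 62.0 kcal/mol at ωB97M-V/def2-TZVP: this step's barrier moves by +6.6 kcal/mol between the two. Its class, 54 steps computed alike, has a median of +5.6 kcal/mol for that change, with eight of ten from +5.1 kcal/mol to +6.7 kcal/mol: this step lies inside that span. What to allow for on a next step of this class computed alike: 1.1 kcal/mol around the barrier at B3LYP-D3(BJ)/def2-SVP with the class's median added, as in eight of ten or more of these steps. This step's own sum, 61.0 kcal/mol, misses its barrier at ωB97M-V/def2-TZVP by 1.0 kcal/mol: within the allowance; with nothing added the two barriers lie 6.6 kcal/mol apart; this step is one of the 54 steps counted.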